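I read the drawing before anything else: `c1ccc([C:6]([CH:9]=[CH2:5])=[CH2:2])cc1.N#C[C:8]#[CH:3]>>N#C[C:8]1=[CH:3][CH2:5][CH:9]=[C:6](c2ccccc2)[CH2:2]1`. C6 carries the phenyl ring. C2 and C5 are the methylene ends of the diene, and C9 carries one hydrogen. C8 carries the cyano group, and C3 carries one hydrogen.

Two bonds form: C5-C3 and C2-C8. As drawn, from left to right, this step is a Diels-Alder reaction with an alkyne as the dienophile. C5-C9 drops to a single bond, and C6-C2 drops to a single bond. C9-C6 rises to a double bond. C3-C8 is drawn triple on the left and double on the right. The reacting atoms form a ring of six atoms at the saddle point.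

The saddle point and the minima on both sides were optimised at B3LYP-D3(BJ)/def2-SVP. Every other level here is a single point on those structures. How high is the barrier? How far does that number differ from level to level? I settle the convention now. The level is B3LYP-D3(BJ)/def2-SVP in the gas phase, the energies are given in electronic energy and a barrier is counted from the separated molecules, unless something else is named.

The calculation gives a barrier of 12.2 kcal/mol above the separated molecules, in electronic energy at B3LYP-D3(BJ)/def2-SVP in the gas phase. Alongside it stands a reaction energy that comes to -70.1 kcal/mol between the separate, relaxed molecules of the two sides, in electronic energy at B3LYP-D3(BJ)/def2-SVP in the gas phase.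

I change the basis set next. This single point delivers a barrier of 11.1 kcal/mol above the separated molecules, in electronic energy at B3LYP-D3(BJ)/6-31G(d)//B3LYP-D3(BJ)/def2-SVP in the gas phase. From B3LYP-D3(BJ)/def2-SVP to B3LYP-D3(BJ)/6-31G(d)//B3LYP-D3(BJ)/def2-SVP the barrier, counted from the separated molecules, falls by 1.1 kcal/mol; both barriers are in electronic energy in the gas phase. For the two sides I note a reaction energy that comes to -70.6 kcal/mol between the separate, relaxed molecules of the two sides, in electronic energy at B3LYP-D3(BJ)/6-31G(d)//B3LYP-D3(BJ)/def2-SVP in the gas phase.

Now I change the functional. The step then has a barrier of 19.0 kcal/mol above the separated molecules, in electronic energy at B3LYP/def2-SVP//B3LYP-D3(BJ)/def2-SVP in the gas phase. From B3LYP-D3(BJ)/def2-SVP to B3LYP/def2-SVP//B3LYP-D3(BJ)/def2-SVP the barrier, counted from the separated molecules, rises by 6.8 kcal/mol; both barriers are in electronic energy in the gas phase. The two sides stand at a reaction energy that comes to -64.4 kcal/mol between the separate, relaxed molecules of the two sides, in electronic energy at B3LYP/def2-SVP//B3LYP-D3(BJ)/def2-SVP in the gas phase.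

I swap the basis set again. I write down a barrier of 17.9 kcal/mol above the separated molecules, in electronic energy at B3LYP/6-31G(d)//B3LYP-D3(BJ)/def2-SVP in the gas phase. From B3LYP-D3(BJ)/def2-SVP to B3LYP/6-31G(d)//B3LYP-D3(BJ)/def2-SVP the barrier, counted from the separated molecules, rises by 5.7 kcal/mol; both barriers are in electronic energy in the gas phase. Beside it goes a reaction energy that comes to -64.9 kcal/mol between the separate, relaxed molecules of the two sides, in electronic energy at B3LYP/6-31G(d)//B3LYP-D3(BJ)/def2-SVP in the gas phase.

One functional remains, with two basis sets. I begin with the basis set that I used at the start. Here I read a barrier of 16.7 kcal/mol above the separated molecules, in electronic energy at ωB97X-D/def2-SVP//B3LYP-D3(BJ)/def2-SVP in the gas phase. From B3LYP-D3(BJ)/def2-SVP to ωB97X-D/def2-SVP//B3LYP-D3(BJ)/def2-SVP the barrier, counted from the separated molecules, rises by 4.5 kcal/mol; both barriers are in electronic energy in the gas phase. The two sides come with a reaction energy that comes to -76.7 kcal/mol between the separate, relaxed molecules of the two sides, in electronic energy at ωB97X-D/def2-SVP//B3LYP-D3(BJ)/def2-SVP in the gas phase.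

The final single point remains. It yields a barrier of 18.6 kcal/mol above the separated molecules, in electronic energy at ωB97X-D/def2-TZVP//B3LYP-D3(BJ)/def2-SVP in the gas phase. From B3LYP-D3(BJ)/def2-SVP to ωB97X-D/def2-TZVP//B3LYP-D3(BJ)/def2-SVP the barrier, counted from the separated molecules, rises by 6.4 kcal/mol; both barriers are in electronic energy in the gas phase. I close the list with a reaction energy that comes to -70.2 kcal/mol between the separate, relaxed molecules of the two sides, in electronic energy at ωB97X-D/def2-TZVP//B3LYP-D3(BJ)/def2-SVP in the gas phase.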